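`C[CH2:7][OH:3].COc1ccccc1[C:1](C(F)F)=[O:4]>>C[CH:7]=[O:3].COc1ccccc1[C@H:1](C(F)F)[OH:4]`

`C[CH2:7][OH:3].N#Cc1cccc([C:1](C(F)F)=[O:4])c1>>C[CH:7]=[O:3].N#Cc1cccc([C@@H:1](C(F)F)[OH:4])c1`

As drawn, from left to right, either reaction is an uncatalysed transfer of two hydrogens from an alcohol to a carbonyl group.

The single change between the two structures is the aryl ring on C1: the 2-methoxyphenyl member carries a 2-methoxyphenyl ring there, and the 3-cyanophenyl member a 3-cyanophenyl ring. The rest of the drawing is common to both. The alcohol is ethanol, whose C7 bears a methyl group, the hydroxyl oxygen O3 and two hydrogens, one of them H7; H3 is the hydroxyl hydrogen on O3. The partner in each member is an aryl difluoromethyl ketone: C1 is the carbonyl carbon, double-bonded to O4, and it also carries the difluoromethyl group. Two bonds form and two break. H7 passes from C7 to C1, so the H7-C7 bond breaks and the H7-C1 bond forms. H3 passes from O3 to O4, so the O3-H3 bond breaks and the H3-O4 bond forms. C7-O3 rises to a double bond, and C1-O4 drops to a single bond. The varied ring sits directly on C1, an atom that gains a bond. In the 2-methoxyphenyl member, the methoxy group stands on the ring carbon next to the one bonded to C1; in the 3-cyanophenyl member, the cyano group stands one ring position beyond that. Neither of these two groups is bonded to a reacting atom. The products are acetaldehyde, formed from the ethanol, and a secondary alcohol whose C1 bears the former H7, the hydroxyl group made up of O4 and the former H3, the difluoromethyl group and the aryl ring.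

The zero of both barriers is the separated molecules; electronic energy and the gas phase apply to every barrier here; both levels use one set of geometries, optimised at B3LYP-D3(BJ)/def2-SVP; at 1.0 kcal/mol or less a gap counts as too close to call. The 2-methoxyphenyl member's barrier stands at 15.9 kcal/mol and the 3-cyanophenyl member's at 17.3 kcal/mol at B3LYP-D3(BJ)/def2-SVP; the 2-methoxyphenyl member's is the lower by 1.4 kcal/mol. The barriers at ωB97M-V/def2-TZVP are 24.6 kcal/mol for the 2-methoxyphenyl member and 26.4 kcal/mol for the 3-cyanophenyl member: the two lie 1.8 kcal/mol apart, and the 2-methoxyphenyl member has the lower barrier. The barriers move by +8.7 kcal/mol for the 2-methoxyphenyl member and by +9.1 kcal/mol for the 3-cyanophenyl member between B3LYP-D3(BJ)/def2-SVP and ωB97M-V/def2-TZVP: the gap (the 3-cyanophenyl member's barrier less the 2-methoxyphenyl member's) goes from +1.4 kcal/mol to +1.8 kcal/mol and so moves by 0.4 kcal/mol. Taking the counted pairs of the class together, 271 pairs of 267 reactions, by size, the median move is 9.2 kcal/mol for a barrier and 0.4 kcal/mol for a gap, and eight gaps of ten move by 0.9 kcal/mol or less; 163 of the pairs have a gap that is called at B3LYP-D3(BJ)/def2-SVP: at ωB97M-V/def2-TZVP the order is kept in 126 of these, turned round in none and too close to call in 37; this pair is among those counted. Should a further pair of this class come up, the gap at ωB97M-V/def2-TZVP is usually found within 0.9 kcal/mol of the gap at B3LYP-D3(BJ)/def2-SVP; the barriers themselves move at least twice as far: 9.2 kcal/mol in the median against 0.4 kcal/mol; these numbers are on the change of level alone, not on how true either level is. The gap of this pair moves by 0.4 kcal/mol, which lies within the 0.9 kcal/mol that covers eight cases of ten; and the order stands: the lower barrier is the 2-methoxyphenyl member's at B3LYP-D3(BJ)/def2-SVP and at ωB97M-V/def2-TZVP.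

How often such an estimate holds was counted on some computed cases of the class; for further cases it may hold less often.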